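`C[C:7]1(C)[C:2](=O)[O:5][C@@H:1]1c1ccncc1`

Both reactions start from a four-membered ring of three carbons and one oxygen, and in both the ring carries the same two methyl groups and the same carbonyl group. The bonds that must change are the same as well. C7-C2 breaks and C1-O5 breaks, while C7-C1 rises to a double bond and O5-C2 rises to a double bond. The ring opens into an alkene and carbon dioxide: `C[C:7]1(C)[C:2](=O)[O:5][C@@H:1]1c1ccncc1>>C[C:7](C)=[CH:1]c1ccncc1.O=[C:2]=[O:5]` in one reaction, `C[C:7]1(C)[C:2](=O)[O:5][C@@H:1]1C=O>>C[C:7](C)=[CH:1]C=O.O=[C:2]=[O:5]` in the other.

What differs is the group on C1: 4-pyridyl in `C[C:7]1(C)[C:2](=O)[O:5][C@@H:1]1c1ccncc1`, formyl in `C[C:7]1(C)[C:2](=O)[O:5][C@@H:1]1C=O`. That group is bonded directly to a reacting atom, C1, which loses its bond to O5. In the products it stays on C1, now a carbon of the new double bond.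

A careful reader wants several things established about this one swap. How high is the barrier with each group? How far has each breaking bond come at the transition state? What charge sits on the atoms of the bond next to the group? And where does each reaction end?

The barrier comes with terms that have to be stated: unless something else is named, an energy here is an electronic energy at ωB97M-V/def2-TZVP on geometries from B3LYP-D3(BJ)/def2-SVP in the gas phase, and a barrier is counted from the reactant at its lowest located minimum. In the calculation, going from the 4-pyridyl member to the formyl member raises the barrier in electronic energy above the reactant at its lowest located minimum at ωB97M-V/def2-TZVP//B3LYP-D3(BJ)/def2-SVP in the gas phase by 1.5 kcal/mol, from 45.7 kcal/mol to 47.2 kcal/mol.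

What, then, do the two transition states look like? Judging them needs a measure of bond change and of charge: by bond order is meant the Wiberg bond order in the IAO basis, by charge the IAO charge, at B3LYP-D3(BJ)/def2-SVP.

The group stands on C1, and the bond to ask about is C1-O5. Has it outrun C7-C2 in each member? In the optimised structures, C1-O5 is further along than C7-C2 at the transition state of the 4-pyridyl member, and at the transition state of the formyl member, C1-O5 is further along than C7-C2.

Does the swap alter the progress of either breaking bond, or the charge at the two carbons of the other one? Here the calculation finds that the two members are about the same in the share of its change in bond order that C7-C2 has made, the share of its change in bond order that C1-O5 has made, the charge on C7 and the charge on C2, all at the transition state.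

What of the two atoms of C1-O5 itself? On the carbon, the charge on C1 at the transition state of the 4-pyridyl member, 0.09 e, is more positive than that at the transition state of the formyl member, 0.04 e. On the oxygen, the charge on O5 at the transition state of the 4-pyridyl member, -0.52 e, is more negative than that at the transition state of the formyl member, -0.49 e.

Where does each saddle point stand between reactant and products? In the computed paths, the transition state is central in both members.

And where does each reaction end, once the alkene and carbon dioxide have separated? The calculation has it that the reaction energy in electronic energy between the separate, relaxed molecules of the two sides at ωB97M-V/def2-TZVP//B3LYP-D3(BJ)/def2-SVP in the gas phase for the 4-pyridyl member, -9.4 kcal/mol, is higher than that for the formyl member, -13.7 kcal/mol.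

One check remains for a sceptic, on the method that produced the geometries. What do the two barriers look like there? Computed that way, the barrier in electronic energy above the reactant at its lowest located minimum at B3LYP-D3(BJ)/def2-SVP in the gas phase for the formyl member, 40.5 kcal/mol, is higher than that for the 4-pyridyl member, 39.3 kcal/mol.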